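A: All the forecaster had was the drawing and the list of changing bonds, with every number of the calculation hidden from it.

B: Show me the drawing.

A: Here it is: `c12n([c:6]([Cl:7])nc2cc(c(c1)Cl)Cl)Cc1cc(C(F)(F)F)cc(C(F)(F)F)c1.c1cc[c:4](cc1)[O-:3]>>c1c2n[c:6]([O:3][c:4]3ccccc3)n(Cc3cc(C(F)(F)F)cc(C(F)(F)F)c3)c2cc(c1Cl)Cl.[Cl-:7]`. The step is an attack of an anion at a halogen-bearing aromatic carbon.

B: Which bonds change?

A: C6-O3 forms and C6-Cl7 breaks. C6 is bonded to both nitrogens of the five-membered ring.

B: What did the forecaster make of that carbon?

A: The forecaster reasoned that C6 would be the most electrophilic site of the substrate. It argued that the adjacent ring nitrogen could take up negative charge. The two chlorines on the benzo ring should withdraw further density.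

B: And the shape of the transition state?

A: Chloride should be a good leaving group. The five-membered ring should stabilize an addition intermediate poorly. The forecaster expected a single transition state with C6-O3 longer than the final ether bond and C6-Cl7 stretched.

B: What would the barrier have to pay for?

A: The forecaster thought the phenoxide would have to give up part of its weak contacts to acidic hydrogens of the substrate. It argued that bonding would cost the delocalized phenoxide some stabilization. The activated substrate and the bare anion in the gas phase should work against those costs.

B: What supplies the numbers?

A: Behind both geometries and energies stands OrbMol v2, a neural network potential. The zero is the complex of the two partners, in gas-phase free energy (1 atm, 298 K, low modes treated after Grimme).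

B: How do reactant and product compare?

A: Between them the calculation gives a -22.3 kcal/mol reaction energy between the two end minima, with the products together as one complex.

B: How high is the climb?

A: It comes out as a 17.1 kcal/mol barrier. The blind guess of 15.0 kcal/mol for the barrier proved 2.1 kcal/mol too low. Just one starting conformer and arrangement of the partners was followed.

B: What do the bonds at oxygen look like?

A: GFN2-xTB provided charges and Wiberg bond orders. Around O3 the saddle point carries a bond order of 1.19 for C4-O3 in the transition structure and a bond order of 0.41 for C6-O3. The optimised structures have C6-O3 of length 1.32 Å at the path's product end and a C6-O3 distance of 1.86 Å in the transition state. The forecast of 1.85 Å for C6-O3 ended up 0.01 Å too short.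

B: And the chlorine?

A: Its bond to C6 shows a bond order of 0.92 for C6-Cl7. The geometries give C6-Cl7 of length 1.71 Å at the path's start and a C6-Cl7 distance of 1.77 Å at the transition state. The guess of 2.10 Å for C6-Cl7 turned out 0.33 Å too long. The potential was built to copy ωB97M-V/def2-TZVPD. To agree with DFT on steps of this kind, the energy of the saddle point was lowered by three tenths of a kcal/mol.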